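The oxazol-2-yl member: `FC(F)(F)[C:8]1=[CH:7][C@H:2](c2ncco2)[O:4]1>>FC(F)(F)[C:8](/[CH:7]=[CH:2]/c1ncco1)=[O:4]`

The trimethylsilyl member: `C[Si](C)(C)[C@H:2]1[CH:7]=[C:8](C(F)(F)F)[O:4]1>>C[Si](C)(C)/[CH:2]=[CH:7]/[C:8](C(F)(F)F)=[O:4]`

As drawn, from left to right, either reaction is a four-electron ring opening of a 2H-oxete.

One change separates the two drawings: the group on C2 is an oxazol-2-yl ring in one member and a trimethylsilyl group in the other. Each reactant has a four-membered ring of O4, C2, C7 and C8, with one oxygen and three carbons. C2 carries a hydrogen and the varied group, C7 carries a hydrogen and is double-bonded to C8, and C8 carries a trifluoromethyl group and is bonded to O4. In both members O4-C2 breaks and no new bond forms. O4-C8 rises to a double bond, C7-C2 rises to a double bond, and C8-C7 drops to a single bond. C2 is one end of the breaking bond, and the varied group sits directly on it. In the oxazol-2-yl member, C2 is joined to the ring carbon between the oxazole nitrogen and oxygen. In the trimethylsilyl member, C2 is joined to a silicon bearing three methyl groups. Each product is a trifluoromethyl ketone with O4 on C8, and the varied group stands on C2 of the new alkene, drawn trans to the carbonyl carbon.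

The barriers are told in electronic energy, in the gas phase; the geometries come from B3LYP-D3(BJ)/def2-SVP for both levels; the zero of both barriers is the reactant at its lowest located minimum; no lower barrier is named where the two lie within 1.0 kcal/mol.

The oxazol-2-yl member's barrier stands at 16.9 kcal/mol and the trimethylsilyl member's at 25.4 kcal/mol at B3LYP/def2-SVP; the gap is 8.5 kcal/mol, and the lower barrier is the oxazol-2-yl member's.

The barriers at B3LYP-D3(BJ)/def2-SVP are 16.6 kcal/mol for the oxazol-2-yl member and 25.5 kcal/mol for the trimethylsilyl member: the oxazol-2-yl member has the lower one, by 8.9 kcal/mol.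

The oxazol-2-yl member's barrier moves by -0.3 kcal/mol from B3LYP/def2-SVP to B3LYP-D3(BJ)/def2-SVP, the trimethylsilyl member's by +0.1 kcal/mol; with its sign, as the trimethylsilyl member's barrier less the oxazol-2-yl member's, the gap reads +8.5 kcal/mol and then +8.9 kcal/mol: a move of 0.4 kcal/mol.

Among 368 counted pairs that 264 reactions of the class form, the sizes of the moves have these medians: 0.5 kcal/mol for a barrier, 0.2 kcal/mol for a gap; for eight of ten gaps the move is 0.4 kcal/mol or less; where the gap is called at B3LYP/def2-SVP, in 294 pairs, the order holds at B3LYP-D3(BJ)/def2-SVP in 290, turns in none and is too close to call in 4; the count holds this pair too.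

Where a further pair of the class comes in, what the gap is at B3LYP/def2-SVP serves as the estimate at B3LYP-D3(BJ)/def2-SVP, and 0.4 kcal/mol is what eight of ten keep within; a single barrier is another matter: its median move, 0.5 kcal/mol, is at least twice the gap's, 0.2 kcal/mol; how true either level is lies outside these numbers.

This pair's own move of the gap, 0.4 kcal/mol, lies within the 0.4 kcal/mol of eight in ten; the order of the two holds, with the oxazol-2-yl member the lower at B3LYP/def2-SVP as at B3LYP-D3(BJ)/def2-SVP.

How often such an estimate holds was counted on some computed cases of the class; for further cases it may hold less often.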